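Notes on this one. Start at the reactant end of the path, where every bond is still as drawn, and keep the labels in view: `CN(C)C(=O)[C:8]1=[CH:7][CH2:5][C:3](=O)[O:9][CH2:2]1>>CN(C)C(=O)[C:8]([CH:7]=[CH2:5])=[CH2:2].O=[C:3]=[O:9]`. As drawn, from left to right, this step is a retro-hetero-Diels-Alder loss of carbon dioxide from a 3,6-dihydro-2-pyranone to a diene.

The reactant `CN(C)C(=O)[C:8]1=[CH:7][CH2:5][C:3](=O)[O:9][CH2:2]1` is a single ring, a cyclic ester with one double bond in it. Walk round from C8: C7, C5, C3, O9, C2, and back to C8. Ring count: six atoms, five carbons and one oxygen. C8 and C7 share the ring's double bond. C3 is the ester carbon, with its carbonyl oxygen outside the ring and O9 inside it. C5 is a methylene between C7 and C3, and C2 is a methylene between C8 and O9.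

Now what each of these atoms carries as drawn. C8 bears the dimethylamide group, joined through the amide carbonyl carbon, and no hydrogen. C7 bears one hydrogen. C5 and C2 bear two hydrogens each and no other substituent. C3 bears the carbonyl oxygen. O9 has its two ring bonds and nothing else. So the one group on the ring besides that carbonyl oxygen stands on C8, the ring carbon next to both C2 and C7.

Two products come out. The diene `[CH2:5]=[CH:7][C:8](=[CH2:2])C(=O)N(C)C` is a chain of four carbons, C2, C8, C7, C5, with methylene ends at C2 and C5 and the dimethylamide group on C8. The other product, `O=[C:3]=[O:9]`, is carbon dioxide, made of C3, O9 and the carbonyl oxygen.

Bond by bond, then. C5-C3 breaks. C2-O9 breaks. These two are the only links between the four-carbon piece and the carbon dioxide piece. No new bond is drawn between atoms that were apart; the remaining changes are changes of order between atoms that stay joined. C5-C7 rises to a double bond. C8-C2 rises to a double bond. O9-C3 rises to a double bond. C7-C8 drops to a single bond. In the diene, that single bond has one double bond on each side of it, and C3 ends up with a double bond to each of its two oxygens.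

A bond's progress is the share made of its change in Wiberg bond order from end to end of the path; the energies, electronic, in the gas phase, at B3LYP-D3(BJ)/def2-SVP, count from the minimum at the reactant end of the path. This step's barrier is 37.9 kcal/mol and its reaction energy -1.9 kcal/mol. The saddle point in numbers: C5-C3 1.78 Å (bond order 0.61) and C2-O9 2.18 Å (bond order 0.28). On the mean the two breaking bonds have come 53% of their way at the saddle point; the 409 steps of its class computed alike show a median of 53%, eight of ten between 50% and 56%: this step lies inside that span. Cut in two at their median reaction energy, -0.4 kcal/mol, these steps stand so: the half with the lower reaction energies has its saddle points at a median of 53%, the other half at 54%: within a point of each other: in this class the two halves do not part; this step is of the half with the lower reaction energies. Its class beside two others computed alike, in the order of their median reaction energies; each gives that median and the median of how far the bonds have come at the saddle points: 223 steps of the kind a 1,3-dipolar cycloaddition of a nitrone to an alkyne: -43.3 kcal/mol, 31%; 434 steps of the kind a 1,3-dipolar cycloaddition of an azide to an alkene: -21.0 kcal/mol, 35%; this step's own class, 409 steps: -0.4 kcal/mol, 53%. Over the steps of this step's class the bond in C5-C3's place is the further along at the saddle point in 0 of every 100, the one in C2-O9's place in 100; in 0 the two are level or no call can be made; in this step C2-O9 is the further along. In this step's class the bonds have come within 3 points of the class's median in eight of ten or more of the steps: so much to allow for on a next step of the class.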